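Take nothing on trust, the drawing included, and count the bonds: in `CO[C:6](=O)[CH-:3]S(C)(=O)=O.C[O:7]/[CH:9]=[CH:4]/[N+:5](=O)[O-]>>CO[C:6](=O)[C@H:3](S(C)(=O)=O)[C@H:9]([O:7]C)[CH:4]=[N+:5]([O-])[O-]` C3-C9 forms, and no bond breaks. C3 carries the negative charge in `CO[C:6](=O)[CH-:3]S(C)(=O)=O`, and it stands between the ester carbon C6 and the sulfur of the methylsulfonyl group. C9 in `C[O:7]/[CH:9]=[CH:4]/[N+:5](=O)[O-]` carries the methoxy oxygen O7 and a double bond to C4, and C4 carries the nitro nitrogen N5. Now check the other side of the arrow, `CO[C:6](=O)[C@@H:3]([C@@H:9]([CH:4]=[N+:5]([O-])[O-])[O:7]C)S(C)(=O)=O`. There C3 holds four neighbours: C6, the sulfur, C9 and a hydrogen. C9 holds four as well: O7, C3, C4 and a hydrogen. C4 holds C9, N5 and one hydrogen. C9-C4 drops to a single bond, and C4-N5 rises to a double bond. N5 now bears two negatively charged oxygens, and C3 bears no charge at all. The methyl group on the sulfur and the methyl group on O7 stand unchanged on both sides of the arrow.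

As drawn, from left to right, this step is a conjugate addition to a nitroalkene.

The drawing ends there; energies and bond orders have to come from the calculation, and a sceptic asks for their terms. Barriers are counted from the complex of the two partners; unless something else is named they are given in electronic energy, in a conductor-like polarizable continuum model of dimethyl sulfoxide, at B3LYP-D3(BJ)/ma-def2-SVP (with p functions on hydrogen); the geometries were optimised in that medium too. Likewise, bond orders are Wiberg bond orders in the IAO basis.

The atoms to watch along the path are C3 and C9, the two ends of the new bond. How far apart do they stand on the climb, and at what energy? At 25% of the stretch of the path in which the bonds change the electronic energy at B3LYP-D3(BJ)/ma-def2-SVP (with p functions on hydrogen) in a conductor-like polarizable continuum model of dimethyl sulfoxide is 3.8 kcal/mol above the complex of the two partners, with C3-C9 at 2.52 Å (bond order 0.14).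

Where does the transition state lie? The transition state comes at 50% of the stretch of the path in which the bonds change. How high is that saddle point? The climb to it is a barrier in electronic energy above the complex of the two partners at B3LYP-D3(BJ)/ma-def2-SVP (with p functions on hydrogen) in a conductor-like polarizable continuum model of dimethyl sulfoxide that comes to 5.7 kcal/mol. Beside it stands a barrier in electronic energy above the complex of the two partners at ωB97M-V/def2-TZVP//B3LYP-D3(BJ)/ma-def2-SVP (with p functions on hydrogen) in a conductor-like polarizable continuum model of dimethyl sulfoxide that comes to 10.2 kcal/mol.

How much of the bond change has really happened at that saddle point? Judged by how far the bond change has come at the transition state, 39% (under 40% early, over 60% late), the transition state is early; the per cent of the stretch says where it lies on the way, which is another measure. And C3-C9 on its own: where along the path is it midway through its change? C3-C9 reaches half of its change at 58% of the stretch of the path in which the bonds change.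

Along the path the bonds change in one stage.

What distance and energy do C3 and C9 show past the saddle point? At 98% of the stretch of the path in which the bonds change the electronic energy at B3LYP-D3(BJ)/ma-def2-SVP (with p functions on hydrogen) in a conductor-like polarizable continuum model of dimethyl sulfoxide is 4.4 kcal/mol below the complex of the two partners, with C3-C9 at 1.62 Å (bond order 0.90). At 98% of that stretch the path is not yet at its end: the energy there lies 3.6 kcal/mol above the minimum at the product end of the path. The calculation finds a -8.0 kcal/mol reaction energy in electronic energy between the minima at the two ends of the path at B3LYP-D3(BJ)/ma-def2-SVP (with p functions on hydrogen) in a conductor-like polarizable continuum model of dimethyl sulfoxide.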